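Which bonds have to be made and broken in `CC(C)(C)[C@H]1[C@H]([N+](=O)[O-])[C@H:7]2[N:1]=[N:3][C@@H:4]1[CH:2]=[N:8]2>>CC(C)(C)[C@H]1[C@H]([N+](=O)[O-])[CH:7]=[N:8][CH:2]=[CH:4]1.[N:3]#[N:1]`? C4-N3 and N1-C7 break, and no bond is made between atoms that were apart.

As drawn, from left to right, this step is a retro-Diels-Alder loss of dinitrogen from the bicyclic adduct of an azine and an alkene.

What is the reactant? It is a bicycle with two bridgehead carbons, C4 and C7, joined by three bridges of two atoms each. One bridge is the pair N1 and N3, doubly bonded to each other, with N1 attached to C7 and N3 attached to C4. The second bridge is the pair C2 and N8, also doubly bonded, with C2 attached to C4 and N8 attached to C7. The third bridge is a pair of saturated ring carbons.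

What sits at the reacting atoms? Each bridgehead bears one hydrogen. The third-bridge carbon attached to C4 carries a tert-butyl group, and the one attached to C7 carries a nitro group. N1 and N3 carry no substituent.

What is new in the products? N1 and N3 leave as a free molecule, and N3-N1 rises to a triple bond. The remaining six-membered ring holds C4, C2, N8, C7 and the two third-bridge carbons. In it, C4-C2 rises to a double bond, C7-N8 rises to a double bond, and N8-C2 drops to a single bond. C4 and C7 are now doubly bonded ring atoms, each bearing one hydrogen.

Geometries from B3LYP-D3(BJ)/def2-SVP; on them electronic energies in the gas phase, barriers from the reactant at its lowest located minimum. The barrier of this step: 10.3 kcal/mol at M06-2X/def2-TZVP; 11.9 kcal/mol at ωB97M-V/def2-TZVP; the move, +1.6 kcal/mol. Over 376 steps of the class, computed alike, that change has a median of +1.3 kcal/mol; its middle eight tenths run from +1.2 kcal/mol to +1.5 kcal/mol: this step lies over the upper end of that span. The barrier at ωB97M-V/def2-TZVP of a next step computed alike is estimated by its barrier at M06-2X/def2-TZVP with the class's median added, give or take 0.2 kcal/mol: the sum lay that near in eight of ten or more of the steps counted. If nothing is added, this step's barrier at M06-2X/def2-TZVP is 1.6 kcal/mol off the one at ωB97M-V/def2-TZVP; adding the median gives 11.6 kcal/mol and leaves 0.3 kcal/mol: outside the allowance. The 376 steps counted include this step.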